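Read as drawn, the reaction `[H]/[O+]=[C-:5]/[CH:2]1C(=O)N[C:8]1=O>>O=C1N[C:8](=O)[C:5](O)=[CH:2]1` starts from a four-membered ring in which a nitrogen bearing hydrogen stands between two carbonyl carbons, one of them the reacting atom C8, and C2 closes the ring between those two carbonyl carbons. What changes in this step is this: a carbon-carbon bond forms, a carbon-carbon bond breaks, a carbon-carbon single bond becomes a double bond and a carbon-oxygen double bond becomes a single bond; the class of this step holds steps that start from one molecule, taken from a public data set and computed anew, that share one pattern of such changes with it. The class takes in which changing bonds share an atom and leaves out all else in a structure; in size the members go up to 10 non-hydrogen atoms. In the reactant, C8 bears its carbonyl oxygen and is bonded to the ring nitrogen and to C2. C2 carries one hydrogen, the second carbonyl carbon of the ring and, outside the ring, C5. C5 has two neighbours, C2 and an oxygen, and it carries the formal negative charge; that oxygen carries the formal positive charge and one hydrogen. C8-C2 breaks and C8-C5 forms, and at the saddle point the reacting atoms C2, C5 and C8 form a ring of three atoms. C5-C2 rises to a double bond. The product holds a new five-membered ring, with C5 standing between C2 and C8; C5 now bears a hydroxy group, C2 bears its hydrogen, and C8 bears its carbonyl oxygen. Geometries from B3LYP-D3(BJ)/def2-SVP; on them electronic energies in the gas phase, barriers from the minimum at the reactant end of the path. From B3LYP-D3(BJ)/def2-SVP to ωB97M-V/def2-TZVP this step's barrier goes from 11.7 kcal/mol to 12.5 kcal/mol: by +0.8 kcal/mol. That move has a median of +2.4 kcal/mol in its class (62 steps computed alike) and runs from +0.4 kcal/mol to +3.7 kcal/mol in eight of ten: this step lies inside that span. For a next step of this class computed alike, add the class's median to its barrier at B3LYP-D3(BJ)/def2-SVP and allow 2.0 kcal/mol either way for the barrier at ωB97M-V/def2-TZVP: eight of ten or more of the counted steps lay inside. This step's own barriers, 11.7 kcal/mol at B3LYP-D3(BJ)/def2-SVP and 12.5 kcal/mol at ωB97M-V/def2-TZVP, differ by 0.8 kcal/mol; adding the median gives 14.1 kcal/mol and leaves 1.6 kcal/mol: within the allowance; on this step the median added makes the miss larger, not smaller. The 62 steps counted include this step.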